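I start with what is drawn. The dipole is the nitrile oxide `FC(F)(F)[C:2]#[N+:8][O-:1]`. C2 carries the trifluoromethyl group, N8 sits in the middle, and O1 is the terminal atom with the formal negative charge. The partner is the enol ester `CC(=O)O[CH:4]=[C:7](C)C`. C4 carries the ester oxygen and one hydrogen. C7 carries two methyl groups and no hydrogen. C4 and C7 share the double bond. That is the whole substitution pattern around the reacting atoms.

Each end of the dipole has to meet one end of the alkene. There are two ways to pair them, and I write both out. The methyl-bearing carbon at carbon path is `FC(F)(F)[C:2]#[N+:8][O-:1].CC(=O)O[CH:4]=[C:7](C)C>>CC(=O)O[C@@H:4]1[O:1][N:8]=[C:2](C(F)(F)F)[C:7]1(C)C`. Here C2-C7 forms and O1-C4 forms. The methyl-bearing carbon at oxygen path is `FC(F)(F)[C:2]#[N+:8][O-:1].CC(=O)O[CH:4]=[C:7](C)C>>CC(=O)O[C@@H:4]1[C:2](C(F)(F)F)=[N:8][O:1][C:7]1(C)C`. Here C2-C4 forms and O1-C7 forms. Each path makes two new bonds, and in each C4-C7 drops to a single bond and C2-N8 drops from a triple to a double bond. Each closes a ring of five atoms: O1, N8, C2 and the two alkene carbons. N8 stays between O1 and C2 on both paths. The ester group, the methyl groups and the trifluoromethyl group all stay outside the ring.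

Now I read the two products. In `CC(=O)O[C@@H:4]1[O:1][N:8]=[C:2](C(F)(F)F)[C:7]1(C)C`, C4 sits between O1 and C7 and carries two oxygens. C7 is bonded to C2. In `CC(=O)O[C@@H:4]1[C:2](C(F)(F)F)=[N:8][O:1][C:7]1(C)C`, C4 is bonded to C2, and C7 is bonded to O1. Same ring size, same atoms, different connections.

The question now is how high each barrier stands. The forecaster reasoned that the ester oxygen on C4 would push electron density onto C7. It reasoned that C7 would then be the nucleophilic end of the alkene. The forecaster thought that the trifluoromethyl group would pull density from C2, and that O1 would carry the negative charge. The forecaster argued that this match should join C2 to C7 and O1 to C4. The forecaster expected that the two methyl groups on C7 and the trifluoromethyl group on C2 would count against this pairing. The forecaster judged that the electronic bias would outweigh that penalty. The forecaster expected that the path forming C2-C7 and O1-C4 would have the lower barrier.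

Unless something else is named, an energy here is an electronic energy at ωB97M-V/def2-TZVP on geometries from B3LYP-D3(BJ)/def2-SVP in the gas phase, and a barrier is counted from the separated molecules. On the barrier question, the blind forecast that the methyl-bearing carbon at carbon path would have the lower barrier does not hold: the barrier in electronic energy above the separated molecules at ωB97M-V/def2-TZVP//B3LYP-D3(BJ)/def2-SVP in the gas phase on the methyl-bearing carbon at carbon path, 13.4 kcal/mol, and that on the methyl-bearing carbon at oxygen path, 12.5 kcal/mol, are about the same.

I go to the saddle point of the pairing that joins C2 to C7. The optimised structure has lengths of 2.24 Å for C2-C7 and 2.45 Å for O1-C4 at the transition state of the methyl-bearing carbon at carbon path. Now the other pairing, which joins C2 to C4. Its optimised structure has lengths of 2.22 Å for C2-C4 and 2.46 Å for O1-C7 at the transition state of the methyl-bearing carbon at oxygen path.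

I want the gap itself stated. The barrier in electronic energy above the separated molecules at ωB97M-V/def2-TZVP//B3LYP-D3(BJ)/def2-SVP in the gas phase of the methyl-bearing carbon at oxygen path and that of the methyl-bearing carbon at carbon path lie 0.9 kcal/mol apart, which counts as about the same. The methyl-bearing carbon at oxygen path and the methyl-bearing carbon at carbon path lie too close to name a winner.

Next I ask what the two saddle points look like inside, and for that I need a convention. The charges are IAO charges and the bond orders are of Wiberg's kind, in the IAO basis, at B3LYP-D3(BJ)/def2-SVP. On position along the path, the transition state is early in both paths. The two paths are about the same in the charge on C2 and the charge on O1, all at the transition state.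

I turn to the alkene carbons, where the two pairings differ. The pairing that joins C2 to C7 carries 0.00 e on C7 at the transition state of the methyl-bearing carbon at carbon path and 0.07 e on C4. The pairing that joins C2 to C4 carries 0.01 e on C4 at the transition state of the methyl-bearing carbon at oxygen path and 0.06 e on C7.

The two ring products remain. The reaction energy in electronic energy between the separate, relaxed molecules of the two sides at ωB97M-V/def2-TZVP//B3LYP-D3(BJ)/def2-SVP in the gas phase on the methyl-bearing carbon at carbon path, -59.5 kcal/mol, is lower than that on the methyl-bearing carbon at oxygen path, -58.3 kcal/mol.

Last, I look at the barriers once again. The barrier in electronic energy above the separated molecules at B3LYP-D3(BJ)/def2-SVP in the gas phase on the methyl-bearing carbon at carbon path, 7.6 kcal/mol, and that on the methyl-bearing carbon at oxygen path, 6.9 kcal/mol, are about the same.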